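`CC[C:2](=[O:8])/[C:9](CC#N)=[C:1](/C)[O:7][SiH3:4]`

In the reactant, C1 bears a methyl group and the silylated oxygen O7, C2 bears an ethyl group and the carbonyl oxygen O8, and the central carbon C9, double-bonded to C1, bears a cyanomethyl group. A chain of five atoms, O7, C1, C9, C2 and O8, links the two oxygens. The step is drawn as `CC[C:2](=[O:8])/[C:9](CC#N)=[C:1](/C)[O:7][SiH3:4]>>CC/[C:2]([O:8][SiH3:4])=[C:9](\CC#N)[C:1](C)=[O:7]`. As drawn, from left to right, this step is a 1,5-shift of a silyl group between the two oxygens of a silyl enol ether of a 1,3-dicarbonyl compound. The O8-Si4 bond forms and the O7-Si4 bond breaks. In the drawing, C2-C9 and C1-O7 each rise to a double bond, while O8-C2 and C9-C1 each drop to a single bond. The product therefore has the silyl group on O8, ethyl on the enol ether carbon C2 and methyl on the ketone carbon C1, with the cyanomethyl group still on C9.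

The forecaster pictured silicon bridging both oxygens at once. It assumed that no charge separation would build up. The forecaster reasoned that silicon would tolerate five-coordination because of its size. It expected a barrier below that of a comparable proton shift and above that of a mere conformational change. The forecaster thought that the cyanomethyl group should lower the barrier slightly. The forecaster mistakenly reasoned that an alkyl group should stabilize an enol ether carbon slightly more than a ketone carbon, when in fact the ketone carbon is stabilized more. It expected the product, with ethyl on the enol carbon, to lie marginally lower in energy.

In what follows, barriers are counted from the reactant at its lowest located minimum; unless something else is named they are given in electronic energy, in the gas phase, at ωB97M-V/def2-TZVP//B3LYP-D3(BJ)/def2-SVP. The calculation gives a 2.3 kcal/mol barrier in electronic energy above the reactant at its lowest located minimum at ωB97M-V/def2-TZVP//B3LYP-D3(BJ)/def2-SVP in the gas phase. For the height of the saddle point, the blind forecast of 20.0 kcal/mol for the barrier in electronic energy above the reactant at its lowest located minimum at ωB97M-V/def2-TZVP//B3LYP-D3(BJ)/def2-SVP in the gas phase lies 17.7 kcal/mol over the calculated value.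

The bare electronic energy is the start of a series of kinds of energy. Zero-point energy comes first, and the barrier with it is a 2.3 kcal/mol barrier in electronic energy with zero-point energy above the reactant at its lowest located minimum at ωB97M-V/def2-TZVP//B3LYP-D3(BJ)/def2-SVP in the gas phase. Going from electronic energy to electronic energy with zero-point energy at B3LYP-D3(BJ)/def2-SVP in the gas phase moves the barrier, counted from the reactant at its lowest located minimum, by 0.0 kcal/mol, which counts as about the same. Thermal terms come next, with a 1.7 kcal/mol barrier in enthalpy above the reactant at its lowest located minimum at ωB97M-V/def2-TZVP//B3LYP-D3(BJ)/def2-SVP in the gas phase. Going from electronic energy to enthalpy at B3LYP-D3(BJ)/def2-SVP in the gas phase moves the barrier, counted from the reactant at its lowest located minimum, by 0.6 kcal/mol, which counts as about the same.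

The free energy of activation is the difference in Gibbs free energy between the transition state and the reactant, the quantity that governs the rate of a step. The harmonic treatment yields a 3.4 kcal/mol barrier in free energy (harmonic, 1 atm) above the reactant at its lowest located minimum at ωB97M-V/def2-TZVP//B3LYP-D3(BJ)/def2-SVP in the gas phase. Going from electronic energy to free energy (harmonic, 1 atm) at B3LYP-D3(BJ)/def2-SVP in the gas phase raises the barrier, counted from the reactant at its lowest located minimum, by 1.1 kcal/mol. The treatment of the low modes is the next choice, and it brings a 3.0 kcal/mol barrier in free energy (low modes after Grimme, 1 atm) above the reactant at its lowest located minimum at ωB97M-V/def2-TZVP//B3LYP-D3(BJ)/def2-SVP in the gas phase. Going from electronic energy to free energy (low modes after Grimme, 1 atm) at B3LYP-D3(BJ)/def2-SVP in the gas phase moves the barrier, counted from the reactant at its lowest located minimum, by 0.7 kcal/mol, which counts as about the same. The standard state is the last choice. For harmonic modes, the molar standard state brings a 3.4 kcal/mol barrier in free energy (harmonic, 1 M) above the reactant at its lowest located minimum at ωB97M-V/def2-TZVP//B3LYP-D3(BJ)/def2-SVP in the gas phase. With the Grimme treatment, the molar standard state brings a 3.0 kcal/mol barrier in free energy (low modes after Grimme, 1 M) above the reactant at its lowest located minimum at ωB97M-V/def2-TZVP//B3LYP-D3(BJ)/def2-SVP in the gas phase.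

The step ends with a reaction energy of -0.9 kcal/mol in electronic energy between the minima at the two ends of the path at ωB97M-V/def2-TZVP//B3LYP-D3(BJ)/def2-SVP in the gas phase. The calculation also yields a reaction energy of -0.9 kcal/mol in electronic energy between the separate, relaxed molecules of the two sides at ωB97M-V/def2-TZVP//B3LYP-D3(BJ)/def2-SVP in the gas phase. Beside these stands a reaction energy of -1.0 kcal/mol in electronic energy between the minima at the two ends of the path at B3LYP-D3(BJ)/def2-SVP in the gas phase. The blind forecast of -0.5 kcal/mol for the reaction energy in electronic energy between the separate, relaxed molecules of the two sides at ωB97M-V/def2-TZVP//B3LYP-D3(BJ)/def2-SVP in the gas phase lies 0.4 kcal/mol over the calculated value and counts as a hit.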